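How far along its path does the saddle point of this azide and alkyne step lie, and does it go with the others of its class?

Start at the reactant end of the path, where no bond has begun to change and both molecules are intact. With labels on the reacting atoms, the step reads `C[Si](C)(C)[N:8]=[N+:7]=[N-:1].Br[C:5]#[CH:9]>>C[Si](C)(C)[n:8]1[n:7][n:1][c:5](Br)[cH:9]1`. As drawn, from left to right, this step is a 1,3-dipolar cycloaddition of an azide to an alkyne.

Take the azide partner first: `C[Si](C)(C)[N:8]=[N+:7]=[N-:1]` is trimethylsilyl azide. Its three nitrogens form a chain, N8, N7, N1, with a positive formal charge drawn on N7 and a negative one on N1. N8 is the end that carries the substituent, a silicon atom with three methyl groups. N1, at the other end of the chain, bears no group at all. The alkyne partner, `Br[C:5]#[CH:9]`, is bromoacetylene. Its two carbons, C5 and C9, are joined by a triple bond; C5 bears the bromine and C9 bears a hydrogen. Those are all the groups at the reacting atoms.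

Now read across to the product, `C[Si](C)(C)[n:8]1[n:7][n:1][c:5](Br)[cH:9]1`. Two new bonds are needed. N8-C9 forms between the silicon-bearing nitrogen and the hydrogen-bearing carbon. N1-C5 forms between the bare nitrogen and the bromine-bearing carbon. No bond breaks as drawn. N8-N7 and N7-N1, drawn as double bonds in the azide, and C9-C5, drawn as a triple bond in the alkyne, all remain as bonds of the product.

The product is a five-membered ring of three nitrogens and two carbons. Walk around it and you meet N8, N7, N1, C5, C9, and then N8 again. The trimethylsilyl group stays on N8, the bromine on C5 and the hydrogen on C9. The silicon-bearing nitrogen and the bromine-bearing carbon are therefore separated by C9 on one side of the ring, and by N7 and N1 on the other.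

Both new bonds belong to this one step. At the saddle point the reacting atoms form a ring of five atoms.

Energies are electronic, at B3LYP-D3(BJ)/def2-SVP in the gas phase, counted from the complex of the two partners; how far a bond has come means the share made of its change in Wiberg bond order between the path's two ends. 22.1 kcal/mol is the barrier, -66.1 kcal/mol the reaction energy. The saddle point in numbers: N8-C9 2.14 Å (bond order 0.31) and N1-C5 2.22 Å (bond order 0.28). There the two forming bonds have come 23% of their way on the mean; in its class, 145 steps computed alike, the median is 22% and eight of ten lie between 21% and 24%: this step lies at the upper edge of that span, within a point of its end. Up to a reaction energy of -66.6 kcal/mol, their median, these steps make up the more downhill half, with saddle points at a median of 21%; the other half at 22%: within a point of each other: in this class the two halves do not part; this step is of the less downhill half. Three classes computed alike, in the order of their median reaction energies, each with that median and with the median of how far the bonds have come at its saddle points: this step's own class, 145 steps: -66.6 kcal/mol, 22%; 97 steps of the kind a transfer of two hydrogens from an amine borane to a carbonyl group: -15.3 kcal/mol, 38%; 42 steps of the kind a Chugaev elimination: +2.6 kcal/mol, 45%. On a next step of this step's class allow for 2 points to either side of the class's median: eight of ten or more of its steps lie within that.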